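`F/[CH:8]=[CH:7]/[CH:3]=[CH2:2].C[Si](C)(C)C[CH:9]=[O:6]`

Six atoms make up the ring in which the bonds change, C2, C3, C7, C8, C9 and O6, in the step `F/[CH:8]=[CH:7]/[CH:3]=[CH2:2].C[Si](C)(C)C[CH:9]=[O:6]>>C[Si](C)(C)C[C@H:9]1[C@H:8](F)[CH:7]=[CH:3][CH2:2][O:6]1`. The step drawn here, read from left to right, is a hetero-Diels-Alder reaction of a diene with a heterodienophile. The diene `[CH2:2]=[CH:3]/[CH:7]=[CH:8]/F` carries fluorine on C8, and its other end, C2, is a methylene carbon. The partner `C[Si](C)(C)C[CH:9]=[O:6]` is an aldehyde with a trimethylsilylmethyl group on C9. C8-C9 forms and C2-O6 forms, and these two new bonds close the ring. C9-O6 drops to a single bond, as do C8-C7 and C3-C2, while C7-C3 rises to a double bond. The transition state on this path is exo. How high is the barrier of this step, and what does that one word mean when the kind of energy, the level and the medium are varied?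

A convention comes in here: here the level is ωB97M-V/def2-TZVP//B3LYP-D3(BJ)/def2-SVP in the gas phase, energies are told in electronic energy and a barrier is measured from the separated molecules, save where something else is named. On that footing the calculation gives a 29.8 kcal/mol barrier above the separated molecules, in electronic energy at ωB97M-V/def2-TZVP//B3LYP-D3(BJ)/def2-SVP in the gas phase. With zero-point energy included, the step has a 31.7 kcal/mol barrier above the separated molecules, in electronic energy with zero-point energy at ωB97M-V/def2-TZVP//B3LYP-D3(BJ)/def2-SVP in the gas phase. The next kind of energy brings a 30.7 kcal/mol barrier above the separated molecules, in enthalpy at ωB97M-V/def2-TZVP//B3LYP-D3(BJ)/def2-SVP in the gas phase. Free energy calls for two further choices, a treatment of the vibrations and a standard state. With harmonic vibrations, the step carries a 44.6 kcal/mol barrier above the separated molecules, in free energy (harmonic, 1 atm) at ωB97M-V/def2-TZVP//B3LYP-D3(BJ)/def2-SVP in the gas phase. The treatment of low modes after Grimme places the entropy of each vibration between that of a harmonic oscillator and that of a free rotor, closer to the rotor the softer the vibration, while zero-point energy and enthalpy stay harmonic. That treatment yields a 45.6 kcal/mol barrier above the separated molecules, in free energy (low modes after Grimme, 1 atm) at ωB97M-V/def2-TZVP//B3LYP-D3(BJ)/def2-SVP in the gas phase. Changing the standard state gives a 42.7 kcal/mol barrier above the separated molecules, in free energy (harmonic, 1 M) at ωB97M-V/def2-TZVP//B3LYP-D3(BJ)/def2-SVP in the gas phase. With both choices made together, the step shows a 43.7 kcal/mol barrier above the separated molecules, in free energy (low modes after Grimme, 1 M) at ωB97M-V/def2-TZVP//B3LYP-D3(BJ)/def2-SVP in the gas phase.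

The geometries can stay while the method for the energy changes. Keeping the structures of the saddle point and of the minima on both sides as B3LYP-D3(BJ)/def2-SVP gave them, the barrier in electronic energy above the separated molecules in the gas phase is 23.8 kcal/mol at B3LYP-D3(BJ)/def2-SVP, 23.3 kcal/mol at B3LYP-D3(BJ)/6-31G(d), 22.3 kcal/mol at PBE0-D3(BJ)/def2-SVP, 25.6 kcal/mol at PBE0-D3(BJ)/def2-TZVP and 29.8 kcal/mol at ωB97M-V/def2-TZVP. Each of these can also be set against the level of the geometries. With B3LYP-D3(BJ)/def2-SVP as the reference, B3LYP-D3(BJ)/6-31G(d)//B3LYP-D3(BJ)/def2-SVP moves the barrier, counted from the separated molecules, by no more than 0.5 kcal/mol, in electronic energy in the gas phase: the two values count as about the same. With B3LYP-D3(BJ)/def2-SVP as the reference, PBE0-D3(BJ)/def2-SVP//B3LYP-D3(BJ)/def2-SVP gives a barrier, counted from the separated molecules, that is 1.5 kcal/mol lower, in electronic energy in the gas phase. With B3LYP-D3(BJ)/def2-SVP as the reference, PBE0-D3(BJ)/def2-TZVP//B3LYP-D3(BJ)/def2-SVP gives a barrier, counted from the separated molecules, that is 1.8 kcal/mol higher, in electronic energy in the gas phase.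

Continuum media come last. For acetonitrile, the barrier, counted from the separated molecules, rises by 2.1 kcal/mol on the way from the gas phase into a conductor-like polarizable continuum model of acetonitrile, at B3LYP-D3(BJ)/def2-SVP, in electronic energy. In the second model of that medium, the barrier, counted from the separated molecules, rises by 1.2 kcal/mol on the way from the gas phase into the SMD (solvation model based on density) continuum model of acetonitrile, at B3LYP-D3(BJ)/def2-SVP, in electronic energy. For toluene, the barrier, counted from the separated molecules, rises by 1.1 kcal/mol on the way from the gas phase into a conductor-like polarizable continuum model of toluene, at B3LYP-D3(BJ)/def2-SVP, in electronic energy. In the second model of that medium, the barrier, counted from the separated molecules, moves by 0.7 kcal/mol on the way from the gas phase into the SMD (solvation model based on density) continuum model of toluene, at B3LYP-D3(BJ)/def2-SVP, in electronic energy: the two values count as about the same.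

Where does the step lead? The product `C[Si](C)(C)C[C@@H:9]1[O:6][CH2:2][CH:3]=[CH:7][C@H:8]1F` holds a ring of six atoms, with fluorine on C8 and the trimethylsilylmethyl group on C9. The step has a reaction energy that comes to -23.2 kcal/mol between the minima at the two ends of the path, in electronic energy at ωB97M-V/def2-TZVP//B3LYP-D3(BJ)/def2-SVP in the gas phase. The calculation also yields a reaction energy that comes to -18.3 kcal/mol between the minima at the two ends of the path, in electronic energy at B3LYP-D3(BJ)/def2-SVP in the gas phase.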